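How high is the barrier of the step drawn here, `Oc1c(cc(C2(C#N)CCCCC2)cc1C(=O)O)NS(=O)(=O)c1cc(c[c:8]c1OC[CH:7]=[CH2:5])Br>>N(c1cc(cc(c1O)C(=O)O)C1(C#N)CCCCC1)S(=O)(=O)c1c2[c:8]([CH2:5][CH:7]CO2)cc(c1)Br`?

The change drawn is a closure of a six-membered ring by an aryl radical at an allyl group.

Which bonds have to change? C5 and C8 share no bond in the reactant and share one in the product: C5-C8 forms. C5-C7 is drawn double on the left and single on the right, so C5-C7 becomes a single bond. In the product, C7 is the carbon that carries the unpaired electron.

What sits around the reacting atoms? C8 is the radical centre of the aromatic ring. One neighbour on that ring bears hydrogen, and the other holds the ether oxygen. A methylene group joins this oxygen to C7, and C5 is the terminal methylene of the double bond. Bromine and the sulfonamide group stand on the same ring, on carbons that are not neighbours of C8.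

How close do C5 and C8 come at the transition state, and what does the double bond look like there? The drawn double bond appears with C5-C7 of length 1.32 Å at the path's reactant end. Computed geometry gives C5-C8 at 2.30 Å in the transition structure, beside C5-C7 at 1.34 Å at the saddle point. The cyclised structure has a C5-C8 length of 1.51 Å at the path's end, with C5-C7 of length 1.48 Å at the end of the path.

Now to the energy: barriers start from the path's first minimum, in gas-phase free energy (Grimme's treatment of low modes, 298 K, 1 atm).

The energies and geometries stem from OrbMol v2, a neural network potential.

The closure faces a barrier that comes to 7.8 kcal/mol. The path was traced from one starting conformer.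

And where does the step arrive? For the whole step, the calculation returns a reaction energy that comes to -37.8 kcal/mol from start to end of the path. The potential stands in for ωB97M-V with def2-TZVPD.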